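I start at the reactant end of the path, where every bond still stands as drawn on the left: the starting material is `C=CCOC(=S)SCc1ccccc1`, and the product on the right is `C=CCSC(=O)SCc1ccccc1`. With the reacting atoms labelled, the change is `c1ccc(CS[C:8]([O:6][CH2:4][CH:1]=[CH2:9])=[S:2])cc1>>c1ccc(CS[C:8](=[O:6])[S:2][CH2:9][CH:1]=[CH2:4])cc1`. The step drawn here, read from left to right, is a concerted [3,3] rearrangement of an O-allylic thiono compound to the S-allylic thiolo compound.

Take the left-hand structure from the middle outward. C8 is the central carbon, and it has three neighbours: S2 through a double bond, O6 through a single bond, and an unlabelled sulfur through a single bond. That unlabelled sulfur holds a benzyl group, a methylene joined to a phenyl group. It stays on C8 on both sides of the arrow, and the benzyl group comes through unchanged. O6 carries the allyl group. C4 is the methylene bonded to O6, C1 is the methine next to it, and C9 is the terminal methylene, joined to C1 by the double bond. Reading along the chain gives S2, C8, O6, C4, C1, C9, with the thiocarbonyl sulfur at one end and the alkene carbon at the other.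

Now the changes. S2-C9 forms: the thiocarbonyl sulfur takes hold of the terminal methylene. O6-C4 breaks: the allyl group lets go of the oxygen. Those are the two bonds that the drawing makes and unmakes. The double bonds move along the same chain. C8-O6 rises to a double bond and S2-C8 drops to a single bond, so C8 ends up as a carbonyl carbon holding two sulfurs. C4-C1 rises to a double bond and C1-C9 drops to a single bond, so the alkene has shifted along the allyl chain. The allyl group is therefore attached by its other end in the product: C9 is now the methylene on sulfur, and C4 is the terminal methylene.

The allyl carbons carry plain hydrogens and nothing else: C4 and C9 are unbranched methylenes, and C1 has its one hydrogen. The benzylthio group on C8 is the one substituent at the reacting atoms. At the saddle point S2, C8, O6, C4, C1 and C9 form a ring of six atoms, in the boat shape.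

How far a bond has come means the share that it has made of its change in Wiberg bond order between the path's two ends; energies are electronic, at B3LYP-D3(BJ)/def2-SVP, in the gas phase, counted from the minimum at the reactant end of the path. The step has a barrier of 23.3 kcal/mol and a reaction energy of -13.6 kcal/mol. At the saddle point S2-C9 measures 2.67 Å (bond order 0.26) and O6-C4 measures 1.92 Å (bond order 0.41). On the mean the two forming and breaking bonds have come 40% of their way at the saddle point; the 205 steps of its class computed alike show a median of 42%, eight of ten between 40% and 44%: this step lies at the lower edge of that span, within a point of its end. Up to a reaction energy of -11.7 kcal/mol, their median, these steps make up the more downhill half, with saddle points at a median of 41%; the other half at 43%: 2 points apart, the more downhill half the less far along, but step by step the tie is weak (a correlation of +0.47 between reaction energy and progress; under +0.50): in this class the two halves do not part clearly; this step is of the more downhill half. Three classes, computed alike and ordered by their median reaction energies, each with that median and, behind it, the median of how far the bonds have come at its saddle points: a 1,3-dipolar cycloaddition of a diazo compound to an alkyne, 277 steps: -44.4 kcal/mol, 26%; this step's class, 205 steps: -11.7 kcal/mol, 42%; a selenoxide syn elimination, 78 steps: -6.5 kcal/mol, 46%. Of every 100 steps of this step's class 0 have the bond in S2-C9's place further along at the saddle point, 77 the one in O6-C4's place, and in 23 the two are level or no call can be made; in this step O6-C4 is the further along. Eight of ten or more of the steps of this step's class keep within 2 points of its median; allow for as much on a next step of the class.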